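The forecaster pictured one cyclic arrangement of the two partners in this reaction: `CCOC(C[C@H]1C(=CO[C@H](C)[C@H]1[CH:8]=[O:4])C(=O)OC)=O.C1C[C:10](=[CH:3]CC1)[N:5]1[C@@H](CCC1)[C:1]([OH:7])=O>>[C@@H:3]1(/[C:10](CCCC1)=[N+:5]1/[C@@H](CCC1)[C:1]([O-:7])=O)[C@@H:8]([OH:4])[C@H]1[C@H](C(=CO[C@@H]1C)C(=O)OC)CC(=O)OCC`.

The change drawn is an addition of a proline enamine to an aldehyde.

The substrate is built on a six-membered ring with one ring oxygen. Its aldehyde group, C8 double-bonded to O4, stands on a ring carbon. The cyclohexanone proline enamine holds a six-membered carbon ring and a five-membered proline ring. Its double bond is C10-C3, N5 stands on C10, and the acid group carries H7 on O7. Between the two sides, C8-C3 forms and O4-H7 forms, while H7-O7 breaks. C10-C3 becomes a single bond, N5-C10 becomes double and C8-O4 falls to a single bond. The product is drawn with a positive N5 and a negative O7.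

The forecaster expected C3 to attack C8 while the acid delivered H7 to O4. It expected a fairly developed C8-C3 bond at the saddle point. The forecaster argued that separated charges should be costly, so the proton should move early enough to neutralise the negative charge growing on O4. It reasoned that an alkoxide would be far more basic than a carboxylate, and that O4 would then pull H7 strongly towards itself. H7 should therefore sit somewhat past the middle of its transfer. For the barrier, the forecaster judged that the branched ring carbon beside the aldehyde should add a little over a simple aldehyde. It reasoned that the contact between acid and aldehyde oxygen would have to be partly reorganised as well. It thought that strong acid activation and the concerted proton transfer should keep the cost in check.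

Now the calculation.

The origin of coordinates and energies is OrbMol v2 (a neural network potential).

Barriers start from the partners' complex, in gas-phase electronic energy, unless noted.

The calculation gives the step an 8.4 kcal/mol barrier, and the blind guess of 13.0 kcal/mol for the barrier ended up 4.6 kcal/mol too high. For the step as a whole there is a reaction energy of -6.4 kcal/mol, between the two end minima. The barrier comes from a single initial conformer.

On to the geometry, beginning with the new carbon-carbon bond. The transition state has C8-C3 at 2.01 Å at the transition state, and the forecast of 2.00 Å for C8-C3 was 0.01 Å too short. Next comes C8-C3 at 1.57 Å at the path's product end.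

Wiberg bond orders were taken from GFN2-xTB.

Around the enamine carbon the saddle point shows a C8-C3 bond order of 0.42 in the transition state, a C10-C3 bond order of 1.34 and an N5-C10 bond order of 1.36. The aldehyde and acid groups have a C8-O4 bond order of 1.46 and an O7-C1 bond order of 1.23.

That leaves H7 between its two oxygens. The reactant has an H7-O7 distance of 0.98 Å at the start of the path. The saddle point has H7-O7 measuring 1.03 Å at the saddle, with an H7-O7 bond order of 0.69. On the side of O4, the product has O4-H7 of length 1.00 Å at the product end of the path. Between O4 and H7 the saddle point shows an O4-H7 bond order of 0.15 at the saddle. The optimised structure has an O4-H7 distance of 1.52 Å in the transition structure, and the guess of 1.20 Å for O4-H7 proved 0.32 Å too short. The potential imitates ωB97M-V/def2-TZVPD. The energy of the saddle point was lowered by three tenths of a kcal/mol, to agree with DFT on like steps.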